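The forecaster could see the two drawn structures, the list of bonds that change, and the level and medium of the calculation to come. It could see no geometry, no energy and no bond order. The reactant is `C#CC(=O)C#CC` and the product is `C#CC(O)=C=C=C`; with labels on the reacting atoms the step is `C#C[C:5](=[O:7])[C:1]#[C:2][CH3:8]>>C#C[C:5]([OH:7])=[C:1]=[C:2]=[CH2:8]`.

What the drawings say is plain enough. A hydrogen, H8, leaves the methyl carbon C8 and ends on the carbonyl oxygen O7: C8-H8 breaks and O7-H8 forms. Between these two ends lies a chain of three carbons, C2, C1 and C5. In the drawn structures C8-C2 rises to a double bond, and C1-C5 rises to a double bond as well. The triple bond C2-C1 drops to a double bond, and the carbonyl bond C5-O7 drops to a single bond. The reacting atoms H8, C8, C2, C1, C5 and O7 make up a ring of six atoms at the transition state. The terminal ethynyl group on C5 is drawn the same on both sides.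

From this the forecaster reasoned toward a barrier. It argued that C1 and C2 belong to a linear alkyne and would have to bend to bring C8 and O7 within reach of one shared hydrogen. The forecaster held that this bending would be costly. It also judged that the cumulated enol product should be less stable than the conjugated starting ketone, and it expected the loss of that conjugation to add to the climb. On the look of the transition state, the forecaster inferred that a step ending on a less stable product should pass through a saddle point close to that product. The hydrogen was therefore expected to stand roughly midway between its two partners with a bias toward oxygen, and the carbon-hydrogen bond was expected to be stretched while the oxygen-hydrogen bond would already be short.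

The geometry of the saddle point comes before any energy. For reference, the calculation gives C8-H8 at 1.10 Å at the reactant end of the path, and it gives O7-H8 at 0.97 Å at the product end of the path. At the saddle point it finds 1.25 Å for O7-H8 and 1.51 Å for C8-H8 at the transition state. A word on terms is needed here: by bond order is meant the Wiberg bond order in the IAO basis, by charge the IAO charge, at B3LYP-D3(BJ)/def2-SVP. The transferring hydrogen is held by C8-H8 with a bond order of 0.36 at the transition state and by O7-H8 with a bond order of 0.45. Along the carbon chain the calculation gives C8-C2 with a bond order of 1.47, C2-C1 with a bond order of 2.19 and C1-C5 with a bond order of 1.16, and at the carbonyl end it gives C5-O7 with a bond order of 1.47. As for the course of events, along the path the bonds change in one stage, and along the path C8-H8 and O7-H8 change together. As a gauge of the position of the saddle point, on average the two forming and breaking bonds stand at 58% of their change in bond order at the transition state. The hydrogen itself carries a charge of 0.17 e on H8 at the reactant end of the path and a charge of 0.28 e on H8 at the transition state.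

Now the question of height can be put. As a convention, energies are given in electronic energy at ωB97M-V/def2-TZVP//B3LYP-D3(BJ)/def2-SVP in the gas phase, unless something else is named, and a barrier is counted from the minimum at the reactant end of the path. According to the calculation, the same saddle point gives a barrier in electronic energy above the minimum at the reactant end of the path in the gas phase of 58.4 kcal/mol at B3LYP-D3(BJ)/def2-SVP, 62.0 kcal/mol at M06-2X/def2-TZVP and 61.0 kcal/mol at ωB97M-V/def2-TZVP. For the step as a whole the calculation gives a reaction energy of 16.9 kcal/mol in electronic energy between the minima at the two ends of the path at ωB97M-V/def2-TZVP//B3LYP-D3(BJ)/def2-SVP in the gas phase.

The verdicts can be taken item by item. On the height of the climb, the blind forecast of 45.0 kcal/mol for the barrier in electronic energy above the minimum at the reactant end of the path at ωB97M-V/def2-TZVP//B3LYP-D3(BJ)/def2-SVP in the gas phase came out 16.0 kcal/mol too low. On the character of the saddle point, the blind forecast that the transition state would be late does not hold: this is a central transition state. For the bond to oxygen, the blind forecast of 1.25 Å for O7-H8 at the transition state came out exactly right, which counts as a hit. For the bond to carbon, the forecast of 1.40 Å for C8-H8 came out 0.11 Å too short, which counts as a hit.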